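You start by reading the groups around the reacting atoms off the drawing: `CO[C:5]([CH-:9][N+:7]#[C:6]C)=[C:2](C)[CH3:3]>>CO/[C:5](=[CH:9]/[N:7]=[CH:6]/C)[C:2](C)=[CH2:3]`. As drawn, from left to right, this step is a [1,6] shift of hydrogen from a methyl group, cis to the dipole on the far carbon of the vinyl group, to the nitrile carbon of a C-vinyl nitrile ylide, giving a 2-azatriene. What do you see at the carbon that gives up the hydrogen? C3 is one of the two methyl groups on C2, and H3 is one of its three hydrogens. C2 is double-bonded to C5, and C5 bears a methoxy group and C9. What sits at the other end? C9 carries one hydrogen and the negative charge, N7 carries the positive charge, and C6 carries a methyl group and a triple bond to N7. Which bonds change? H3 passes from C3 to C6: H3-C3 breaks, and H3-C6 forms. C3-C2 rises to a double bond, C2-C5 drops to a single bond, and C5-C9 rises to a double bond. In the product, C3 is a methylene end, C6 bears the former H3 and its methyl group and is double-bonded to N7, and you find no formal charge.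

Every structure stays as optimised in the gas phase; a solvent model changes the energy alone; every barrier is taken from the reactant at its lowest located minimum; the level is B3LYP-D3(BJ)/def2-SVP throughout, and the kind of energy is electronic. This step has a barrier of 13.3 kcal/mol in the gas phase and one of 13.6 kcal/mol in a conductor-like polarizable continuum model of toluene; that makes a shift of +0.3 kcal/mol. Looking at all 166 counted steps of this class, the shift of the barrier has +0.6 kcal/mol as its median and +0.4 kcal/mol to +0.8 kcal/mol as the span of eight in ten; this step is one of the counted; it lies below that span. If a further step of this class is in question, add 0.6 kcal/mol to its barrier in the gas phase to estimate the one in the conductor-like model of toluene, in most cases within 0.2 kcal/mol (so far does the span reach from its median); the margin takes up the spread of the shift: how near a continuum model comes to a real solvent is another matter. Worked through for this step, 13.3 kcal/mol plus 0.6 kcal/mol equals 13.9 kcal/mol; computed in the conductor-like model of toluene, the barrier is 13.6 kcal/mol, and that leaves 0.3 kcal/mol, outside the margin; the barrier in the gas phase, left as it is, lies just as far from the value computed in the conductor-like model of toluene, 0.3 kcal/mol.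

How often such an estimate holds was counted on some computed cases of the class; for further cases it may hold less often.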